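`COc1ccccc1[C:8]1=[C:3](C#N)[C@H:6]2O[C@@H:4]1[CH:5]=[CH:7]2`

What does exchanging the group on C8 do to the barrier and to the transition state of this cleavage? The single change is that group: 2-methoxyphenyl in one member, acetyl(methyl)amino in the other. The reaction of the 2-methoxyphenyl member is `COc1ccccc1[C:8]1=[C:3](C#N)[C@H:6]2O[C@@H:4]1[CH:5]=[CH:7]2>>COc1ccccc1[C:8]#[C:3]C#N.o1[cH:6][cH:7][cH:5][cH:4]1`, and the acetyl(methyl)amino member starts from `CC(=O)N(C)[C:8]1=[C:3](C#N)[C@H:6]2O[C@@H:4]1[CH:5]=[CH:7]2` and breaks the same bonds. In both members C6-C3 and C4-C8 break, and C8-C3 ends as a triple bond. The oxygen bridge between C4 and C6 ends up in furan: C6-C7 and C5-C4 rise to double bonds, and C7-C5 drops to a single bond. The varied group sits directly on C8, an atom that loses a bond. C3, at the other end of C8-C3, carries the cyano group and loses the other bond.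

How high is the barrier in each member? How long is C4-C8, the bond on the changed atom, at each transition state, and what of C6-C3? How evenly do the two bonds change, and where does the step end?

The level here is ωB97M-V/def2-TZVP//B3LYP-D3(BJ)/def2-SVP in the gas phase and the kind of energy electronic energy, save where another is named; a barrier is measured from the reactant at its lowest located minimum. For the change itself, going from the 2-methoxyphenyl member to the acetyl(methyl)amino member raises the barrier in electronic energy above the reactant at its lowest located minimum at ωB97M-V/def2-TZVP//B3LYP-D3(BJ)/def2-SVP in the gas phase by 2.3 kcal/mol, from 40.5 kcal/mol to 42.8 kcal/mol. In a second set of energies, the barrier in electronic energy above the reactant at its lowest located minimum at B3LYP-D3(BJ)/def2-SVP in the gas phase for the 2-methoxyphenyl member, 33.4 kcal/mol, is lower than that for the acetyl(methyl)amino member, 35.1 kcal/mol.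

Now the transition states, and C4-C8, the bond on the changed atom. C4-C8 at the transition state of the 2-methoxyphenyl member, 2.08 Å, is shorter than that bond at the transition state of the acetyl(methyl)amino member, 2.18 Å. The other breaking bond is C6-C3, and C6-C3 at the transition state of the 2-methoxyphenyl member, 2.25 Å, is longer than that bond at the transition state of the acetyl(methyl)amino member, 2.15 Å. Within the 2-methoxyphenyl member, C4-C8 at the transition state of the 2-methoxyphenyl member, 2.08 Å, is shorter than C6-C3, 2.25 Å.

How far have the bonds come? The bond orders are of Wiberg's kind, in the IAO basis, at B3LYP-D3(BJ)/def2-SVP. With the two members side by side, the mean share of their change in bond order that the two breaking bonds have made at the transition state of the 2-methoxyphenyl member, 61%, and that at the transition state of the acetyl(methyl)amino member, 60%, are about the same. Bond by bond, at the transition state of the acetyl(methyl)amino member, C6-C3 and C4-C8 are about equally far along. How evenly the two bonds change is the next question: the synchronicity at the transition state of the 2-methoxyphenyl member, 0.92, is smaller than that at the transition state of the acetyl(methyl)amino member, 0.99. On the path as a whole, the transition state of the 2-methoxyphenyl member is late, and the transition state of the acetyl(methyl)amino member is central.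

The step ends at the separate products, the alkyne and furan: the reaction energy in electronic energy between the separate, relaxed molecules of the two sides at ωB97M-V/def2-TZVP//B3LYP-D3(BJ)/def2-SVP in the gas phase for the 2-methoxyphenyl member, 18.0 kcal/mol, is lower than that for the acetyl(methyl)amino member, 21.5 kcal/mol.

Does the C6-C3 distance at the transition state go along with the barrier here?

In this pair the lower barrier in electronic energy above the reactant at its lowest located minimum at ωB97M-V/def2-TZVP//B3LYP-D3(BJ)/def2-SVP in the gas phase goes with the longer C6-C3 distance at the transition state.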